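Bonds to sort out in `c1ccc(C[S@:7]([S:5][CH3:3])=[O:6])cc1>>[CH2:3]=[S:5].c1ccc(C[S:7][OH:6])cc1`: H3-O6 has to form, H3-C3 and S5-S7 have to break. The step drawn here, read from left to right, is a syn elimination of a thiosulfinate over five centres, giving a thiocarbonyl compound and a sulfenic acid. Reactant: S7 is the sulfinyl sulfur, and it carries O6 through a double bond, a benzyl group through its methylene carbon, and S5; the drawing gives S7 a defined configuration. S5 has two neighbours, S7 and C3. C3 is a methyl carbon, bearing H3 and two further hydrogens. O6 has S7 as its one neighbour. Products: `[CH2:3]=[S:5]` is thioformaldehyde, with C3 doubly bonded to S5, two hydrogens on C3 and nothing else on S5. `[OH:6][S:7]Cc1ccccc1` is the benzyl sulfenic acid, where S7 is bonded to the benzyl methylene carbon and to O6, and O6 bears the former H3. H3 passes from C3 to O6. C3-S5 rises to a double bond, and S7-O6 drops to a single bond. S7 ends with two neighbours and no stereo mark in the drawing. At the saddle point the reacting atoms H3, C3, S5, S7 and O6 form a ring of five atoms. Barriers are told in electronic energy, at B3LYP-D3(BJ)/def2-SVP; every structure stays as optimised in the gas phase; a solvent model changes the energy alone; barriers are heights above the reactant at its lowest located minimum. This step's barrier stands at 19.9 kcal/mol in a conductor-like polarizable continuum model of acetonitrile and at 19.4 kcal/mol in the SMD (solvation model based on density) continuum model of acetonitrile; the shift with the change of model is -0.5 kcal/mol. Across the 89 steps counted in this class, a median shift of -0.5 kcal/mol is found, and a span of -0.7 kcal/mol to -0.3 kcal/mol for eight of ten; this step is one of the counted; it lies within that span. When a further step of the class is taken up, take 0.5 kcal/mol off the value in the conductor-like model of acetonitrile, and the result estimates that step's barrier in the SMD model of acetonitrile, plus or minus 0.2 kcal/mol (so far does the span reach from its median); such a margin leaves each model's own error aside. Put to this step, the rule gives 19.9 kcal/mol less 0.5 kcal/mol, or 19.4 kcal/mol: to the tenth the barrier computed in the SMD model of acetonitrile; without the 0.5 kcal/mol of the rule the gap is 0.5 kcal/mol. Oxidised sulfur needs a larger basis than def2-SVP. On the same geometries the more reliable ωB97M-V/def2-TZVP puts this step's gas-phase barrier 10.9 kcal/mol higher than B3LYP-D3(BJ)/def2-SVP does.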